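The ring in which the bonds change is where to begin: at the transition state of `COC[S@:2](=O)[O:6][CH2:8][C:7]#[C:5]C>>COC[S:2](=O)([C:5](C)=[C:7]=[CH2:8])=[O:6]`, the reacting atoms S2, O6, C8, C7 and C5 form a ring of five atoms. As drawn, from left to right, this step is a [2,3] rearrangement of a propargyl sulfinate to an allenyl sulfone.

What do the two structures demand? In the reactant O6 stands between S2 and the methylene carbon C8, and C8 is joined to C7, the one end of the triple bond C5-C7, whose other carbon C5 carries a methyl group. In the product C5 is bonded to S2, and O6 is bonded to S2 alone. So C5-S2 forms and C8-O6 breaks. C5-C7 drops to a double bond, C7-C8 rises to a double bond, and O6-S2 rises to a double bond.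

The saddle point and the minima on both sides were optimised at B3LYP-D3(BJ)/def2-SVP, and every other level here is a single point on those structures. How far does the barrier of this one step differ from level to level? And what becomes of the reaction energy? Unless something else is named, an energy here is an electronic energy at B3LYP-D3(BJ)/def2-SVP in the gas phase and a barrier is counted from the reactant at its lowest located minimum.

The shifts have to be known before the heights. What does the dispersion term do? At B3LYP-D3(BJ)/def2-SVP, in electronic energy, the D3(BJ) dispersion term moves the barrier, counted from the reactant at its lowest located minimum, by 1.0 kcal/mol: the two values count as about the same. What happens at M06-2X/6-31G(d)? In electronic energy in the gas phase, the change from B3LYP-D3(BJ)/def2-SVP to M06-2X/6-31G(d)//B3LYP-D3(BJ)/def2-SVP raises the barrier, counted from the reactant at its lowest located minimum, by 5.8 kcal/mol. Which way, and how far, at ωB97M-V/def2-TZVP? In electronic energy in the gas phase, the change from B3LYP-D3(BJ)/def2-SVP to ωB97M-V/def2-TZVP//B3LYP-D3(BJ)/def2-SVP lowers the barrier, counted from the reactant at its lowest located minimum, by 1.3 kcal/mol. And at ωB97X-D/def2-SVP? In electronic energy in the gas phase, the change from B3LYP-D3(BJ)/def2-SVP to ωB97X-D/def2-SVP//B3LYP-D3(BJ)/def2-SVP raises the barrier, counted from the reactant at its lowest located minimum, by 6.1 kcal/mol. That leaves ωB97X-D/def2-TZVP. In electronic energy in the gas phase, the change from B3LYP-D3(BJ)/def2-SVP to ωB97X-D/def2-TZVP//B3LYP-D3(BJ)/def2-SVP lowers the barrier, counted from the reactant at its lowest located minimum, by 1.2 kcal/mol.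

A shift names a difference, and the height itself still has to be asked for. How high is the barrier at each level? With the saddle point and the minima on both sides kept as optimised at B3LYP-D3(BJ)/def2-SVP, the barrier in electronic energy above the reactant at its lowest located minimum in the gas phase comes to 34.2 kcal/mol at B3LYP-D3(BJ)/def2-SVP, 35.2 kcal/mol at B3LYP/def2-SVP, 40.0 kcal/mol at M06-2X/6-31G(d), 32.9 kcal/mol at ωB97M-V/def2-TZVP, 40.3 kcal/mol at ωB97X-D/def2-SVP and 33.0 kcal/mol at ωB97X-D/def2-TZVP.

One question remains open: how do the two ends of the step stand to each other at these levels? The calculation arrives at a reaction energy of -0.1 kcal/mol in electronic energy between the reactant and the product, each at its lowest located minimum at B3LYP-D3(BJ)/def2-SVP in the gas phase. Next comes a reaction energy of 1.8 kcal/mol in electronic energy between the reactant and the product, each at its lowest located minimum at B3LYP/def2-SVP//B3LYP-D3(BJ)/def2-SVP in the gas phase. Then stands a reaction energy of -0.1 kcal/mol in electronic energy between the reactant and the product, each at its lowest located minimum at M06-2X/6-31G(d)//B3LYP-D3(BJ)/def2-SVP in the gas phase, and beside it a reaction energy of -12.6 kcal/mol in electronic energy between the reactant and the product, each at its lowest located minimum at ωB97M-V/def2-TZVP//B3LYP-D3(BJ)/def2-SVP in the gas phase. The remaining two are a reaction energy of -0.5 kcal/mol in electronic energy between the reactant and the product, each at its lowest located minimum at ωB97X-D/def2-SVP//B3LYP-D3(BJ)/def2-SVP in the gas phase and a reaction energy of -13.9 kcal/mol in electronic energy between the reactant and the product, each at its lowest located minimum at ωB97X-D/def2-TZVP//B3LYP-D3(BJ)/def2-SVP in the gas phase.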